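I start at the reactant end, where every bond still stands as drawn. The reaction as drawn is `C/[N+:2]([CH2-:5])=[CH:1]/[C:10](C)=[O:8].C[C:6](CO)=[CH2:9]>>C[N:2]1[CH2:5][CH2:9][C@@:6](C)(CO)[C@H:1]1[C:10](C)=[O:8]`. As drawn, from left to right, this step is a 1,3-dipolar cycloaddition of an azomethine ylide to an alkene.

I take the left partner first. N2 carries the positive charge and a methyl group. C5 is a methylene carbon with the negative charge, bonded to N2. C1 is the other carbon on N2, joined to it by the double bond. C1 holds one hydrogen and the acetyl group, whose carbonyl carbon is C10 and whose oxygen is O8. Now the right partner. C9 is the terminal methylene carbon of the alkene. C6 is the inner alkene carbon, and it bears a methyl group and a hydroxymethyl group.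

Now the bonds. Two bonds form: C1-C6 and C5-C9. C6-C9 and C1-N2 each drop to a single bond. The product holds a five-membered ring. Its ring atoms are N2, C5, C9, C6 and C1. C1 and C6 are stereocentres in the product. The shape on this path is endo, with the acetyl carbonyl group s-cis to the reacting C1-N2 double bond.

I fix my terms now. Energies are given in electronic energy at B3LYP-D3(BJ)/def2-SVP in the gas phase and a barrier is counted from the complex of the two partners, unless something else is named. By bond order is meant the Wiberg bond order in the IAO basis, by charge the IAO charge.

I walk the path from here, with my eye on C1 and C6, and on C5 and C9. Once 1% of the stretch of the path in which the bonds change lies behind, the electronic energy at B3LYP-D3(BJ)/def2-SVP in the gas phase has come to 4.4 kcal/mol above the complex of the two partners; C1-C6 measures 3.05 Å (bond order 0.04), C5-C9 measures 2.56 Å (0.09).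

I keep walking. Where does the transition state lie? The transition state is reached at 29% of the stretch of the path in which the bonds change. The atoms to read there are C5 and C9, then C1 and C6. Once 29% of the stretch of the path in which the bonds change lies behind, the electronic energy at B3LYP-D3(BJ)/def2-SVP in the gas phase has come to 10.4 kcal/mol above the complex of the two partners; C1-C6 measures 2.81 Å (bond order 0.16), C5-C9 measures 2.04 Å (0.47).

How high is that barrier? The calculation gives a barrier of 10.4 kcal/mol in electronic energy above the complex of the two partners at B3LYP-D3(BJ)/def2-SVP in the gas phase. Beside it stands a barrier of 14.5 kcal/mol in electronic energy above the complex of the two partners at ωB97M-V/def2-TZVP//B3LYP-D3(BJ)/def2-SVP in the gas phase.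

I go back to the two new bonds. Which of them has come further at the transition state? At the transition state, C5-C9 is further along than C1-C6.

Do C5-C9 and C1-C6 change together or one after the other? Along the path C5-C9 changes before C1-C6.

At what point does each bond reach the middle of its change? C5-C9 reaches half of its change at 31% of the stretch of the path in which the bonds change, and C1-C6 reaches half of its change at 66% of that stretch.

Along the path the bonds change in one stage.

The point at 29% of the stretch of the path in which the bonds change is not the path's end: its energy stands 49.2 kcal/mol above the minimum at the product end of the path. Next, the calculation has a -38.8 kcal/mol reaction energy in electronic energy between the minima at the two ends of the path at B3LYP-D3(BJ)/def2-SVP in the gas phase.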